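Look at this step as drawn and read off which groups sit on or next to its reacting atoms: `C[O:5][C:7](C)(O)[CH:9](C)[C:6]#N>>C[O:5][CH:9](C)[C:7](C)(O)[C:6]#N`. The class of this step gathers steps that start from one molecule, drawn from two public data sets and recomputed alike, in each of which, as here, a carbon-carbon bond forms, a carbon-oxygen bond forms, a carbon-carbon bond breaks and a carbon-oxygen bond breaks. In the steps of one class the same bonds change and the same ones share an atom; the members have at most 10 non-hydrogen atoms.

What do you see at C7? It carries the methoxy oxygen O5, a methyl group and a hydroxyl group, and it is bonded to its neighbour C9. Two oxygens on one carbon that also bears a hydroxyl hydrogen: C7 is a hemiketal carbon. And C9? It bears a hydrogen, a methyl group and the cyano group, attached through C6, which is joined to its nitrogen by a triple bond. The reactant, then, is a nitrile with a hemiketal carbon next to the carbon that holds the cyano group.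

Which bonds change? Two bonds break, C9-C6 and C7-O5. Two bonds form, C7-C6 and C9-O5. At the saddle point the reacting atoms C7, O5, C9 and C6 form a ring of four atoms.

What is new in the product? C7 now bears the cyano group with its methyl and hydroxyl groups, and C9 now bears the methoxy group with its methyl group and hydrogen. The product is a cyanohydrin with a methoxy group on the neighbouring carbon.

Both barriers are electronic energies in the gas phase, counted from the minimum at the reactant end of the path, on geometries from B3LYP-D3(BJ)/def2-SVP. Between M06-2X/def2-TZVP and ωB97M-V/def2-TZVP this step's barrier moves by -3.7 kcal/mol: from 90.1 kcal/mol to 86.4 kcal/mol. Among the 95 steps of its class computed alike the median move is -1.0 kcal/mol; between -2.8 kcal/mol and -0.1 kcal/mol lie eight of ten: this step lies under the lower end of that span. Here the allowance outweighs the class's median move, -1.0 kcal/mol; what carries over to a next step computed alike is the barrier at M06-2X/def2-TZVP plus the class's median, with an allowance of 1.8 kcal/mol, as an estimate of the barrier at ωB97M-V/def2-TZVP: of the steps counted, eight of ten or more bear that out. With nothing added this step's barriers at M06-2X/def2-TZVP and at ωB97M-V/def2-TZVP lie 3.7 kcal/mol apart; with the median added the sum reads 89.1 kcal/mol and misses by 2.7 kcal/mol: outside the allowance. This step belongs to the 95 steps counted.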